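`O=c1o[cH:3][c:5](-c2ccccc2)[cH:1][cH:7]1.FC(F)(F)[C:8]#[CH:4]>>O=C1O[C@@H:3]2[C:5](c3ccccc3)=[CH:1][C@H:7]1[C:8](C(F)(F)F)=[CH:4]2`

`O=c1o[cH:3][c:5](-c2ccccc2)[cH:1][cH:7]1.OC[C:8]#[CH:4]>>O=C1O[C@@H:3]2[C:5](c3ccccc3)=[CH:1][C@H:7]1[C:8](CO)=[CH:4]2`

Taken from left to right as drawn, the one reaction is a Diels-Alder reaction of a 2-pyrone with an alkyne and so is the other.

The single change between the two structures is the group on C8: a trifluoromethyl group in the trifluoromethyl member, a hydroxymethyl group in the hydroxymethyl member. On the left-hand side of each reaction stand, as separate molecules, a pyrone with a phenyl group on its ring and a terminal alkyne. The pyrone ring holds the ring oxygen and the carbonyl carbon. In the alkyne, C8 carries the varied group and C4 carries hydrogen. On the right-hand side of each reaction stands one molecule, a bridged bicyclic ester. For both members, the right-hand side has two bonds that the left-hand side has not: C7-C8 and C3-C4. C3 and C7 are the bridgeheads of this product, joined by three bridges: the ester unit, the pair C5 and C1, and the pair C4 and C8. No bond between two atoms is gone. As drawn, C8-C4 drops to a double bond, C7-C1 and C5-C3 each drop to a single bond, and C1-C5 rises to a double bond. On the left-hand side the varied group sits on C8, an end of the triple bond. On the right-hand side it sits on C8 as well, now a ring carbon bonded to C7 and double-bonded to C4. On each side, then, the group stands directly on an atom whose bonds change.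

Gas phase and electronic energy are common to the four reaction energies; a difference of 1.0 kcal/mol or less is too close to call; above that, the lower reaction energy is the more negative or less positive one; both reaction energies are defined alike: the difference between the separate, relaxed molecules of the two sides, with the left-hand side subtracted; reactants and products keep the structures optimised at B3LYP-D3(BJ)/def2-SVP, at whichever level their energy is computed.

Taken at B3LYP-D3(BJ)/def2-SVP, the reaction energy is -46.4 kcal/mol in the trifluoromethyl member's case and -42.0 kcal/mol in the hydroxymethyl member's; the trifluoromethyl member's reaction energy is the lower of the two, by 4.4 kcal/mol.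

For the reaction energy at ωB97M-V/def2-TZVP the calculation returns -47.9 kcal/mol for the trifluoromethyl member and -43.3 kcal/mol for the hydroxymethyl member, so that the trifluoromethyl member lies 4.6 kcal/mol lower.

On paper, the hydroxymethyl member's reaction forwards and the trifluoromethyl member's backwards add up to an exchange, whose energy is the hydroxymethyl member's reaction energy less the trifluoromethyl member's.

From B3LYP-D3(BJ)/def2-SVP to ωB97M-V/def2-TZVP, -1.5 kcal/mol is the shift of the trifluoromethyl member's reaction energy and -1.3 kcal/mol that of the hydroxymethyl member's; the difference was +4.4 kcal/mol and becomes +4.6 kcal/mol: a change of 0.2 kcal/mol.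

In this class, where 533 pairs of 315 reactions are counted, by size, reaction energies shift by 1.9 kcal/mol in the median and differences change by 0.4 kcal/mol; eight in ten differences change by no more than 0.9 kcal/mol; of 414 pairs with a lower member at B3LYP-D3(BJ)/def2-SVP, that member is still the lower at ωB97M-V/def2-TZVP in 391, the other one in none, and the call is too close in 23; this pair is part of that count.

Given a further pair from this class, the difference at ωB97M-V/def2-TZVP can be put equal to the one at B3LYP-D3(BJ)/def2-SVP, a rule that is off by 0.9 kcal/mol or less eight times out of ten; in 391 of the 414 ranked pairs the lower member stays the same; single reaction energies are shifted at least twice as much, 1.9 kcal/mol against 0.4 kcal/mol in the median; agreement between the two settings is counted; the accuracy of either level is a separate matter.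

This pair: a change of 0.2 kcal/mol in the difference, within the 0.9 kcal/mol that covers eight pairs in ten; and the trifluoromethyl member keeps the lower reaction energy from B3LYP-D3(BJ)/def2-SVP to ωB97M-V/def2-TZVP.

How often such an estimate holds was counted on some computed cases of the class; for further cases it may hold less often.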